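Read the drawing before anything else. The first molecule is `c1ccc(-c2cccc[n:5]2)cc1`. Its nitrogen-containing ring has six atoms, and a phenyl ring hangs on that ring. The nitrogen is N5: it carries no hydrogen, and one of its neighbours is the carbon that bears the phenyl ring. The second molecule is `C[C:9](=[O:4])[O:6][OH:2]`. Its chain runs from a methyl group through the carbonyl carbon C9 to O6, then to O2, with H2 at the end. C9 also holds O4 as its carbonyl oxygen.

With labels on the reacting atoms, the step is `c1ccc(-c2cccc[n:5]2)cc1.C[C:9](=[O:4])[O:6][OH:2]>>c1ccc(-c2cccc[n+:5]2[O-:2])cc1.C[C:9]([OH:4])=[O:6]`. As drawn, from left to right, this step is an oxidation of a pyridine at nitrogen to its N-oxide by a peracid.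

N5-O2 forms and H2-O4 forms, while O2-H2 breaks and O2-O6 breaks. On the carbonyl side, O6-C9 rises to a double bond and C9-O4 drops to a single bond. In the drawn products O2 sits on N5 and the former H2 sits on O4, and both O4 and O6 stay on C9. N5 carries a formal plus charge there and O2 a formal minus charge. The phenyl ring and the methyl group stay where they are, and neither carries a label.

For the energies below, barriers are counted from the complex of the two partners; unless something else is named they are given in electronic energy, in the gas phase, at B3LYP-D3(BJ)/def2-SVP. For the bonds, bond orders are Wiberg bond orders in the IAO basis and charges are IAO charges.

The atoms to look at are N5 and O2, then H2 and O4. 2% into the stretch of the path in which the bonds change, the electronic energy at B3LYP-D3(BJ)/def2-SVP in the gas phase stands at 15.5 kcal/mol above the complex of the two partners; N5-O2 is 2.19 Å long (bond order 0.10), H2-O4 is 1.76 Å long (0.09), O2-H2 is 0.99 Å long (0.74), O2-O6 is 1.50 Å long (0.87).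

Where does the transition state lie? The transition state comes at 47% of the stretch of the path in which the bonds change. How far have the bonds come by then? Judged by how far the bond changes have come at the transition state, 31% on average (under 40% early, over 60% late), the transition state is early; the per cent of the stretch says where it lies on the way, which is another measure. Which of the bonds at O2 has come further at that point? At the transition state, O2-H2 is less advanced than O2-O6, and at the transition state, N5-O2 is further along than O2-H2.

How high is that point? The climb comes out as a barrier of 25.6 kcal/mol in electronic energy above the complex of the two partners at B3LYP-D3(BJ)/def2-SVP in the gas phase. Beside it stands a barrier of 32.5 kcal/mol in electronic energy above the complex of the two partners at ωB97M-V/def2-TZVP//B3LYP-D3(BJ)/def2-SVP in the gas phase. The path runs in one stage.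

Now O2 again, the atom shared by N5-O2, O2-H2 and O2-O6. 51% into the stretch of the path in which the bonds change, the electronic energy at B3LYP-D3(BJ)/def2-SVP in the gas phase stands at 25.4 kcal/mol above the complex of the two partners; N5-O2 is 1.77 Å long (bond order 0.56), H2-O4 is 1.56 Å long (0.19), O2-H2 is 1.03 Å long (0.67), O2-O6 is 1.95 Å long (0.38). The path goes on beyond the point at 51% of that stretch: the energy there is still 50.5 kcal/mol above the minimum at the product end of the path. The calculation gives a -25.1 kcal/mol reaction energy in electronic energy between the minima at the two ends of the path at B3LYP-D3(BJ)/def2-SVP in the gas phase.

Do the bonds change together or one after the other? Along the path O2-H2 lags behind O2-O6, and along the path O2-H2 lags behind N5-O2. And the hydrogen H2, what do its two bonds do? Along the path H2-O4 and O2-H2 change together. Where on the path do O2-O6 and O2-H2 reach their midpoints? O2-O6 has made half of its change by 42% of the stretch of the path in which the bonds change, and O2-H2 has made half of its change by 85% of that stretch.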